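The step `C[C:3]1=[CH:9][CH:11]=[C:7](C2CC2)[CH2:4][CH2:13]1.[CH2:1]=[CH2:6]>>C[c:3]1[cH:9][cH:11][c:7](C2CC2)[cH:4][cH:13]1.[CH3:1][CH3:6]` starts from a six-membered ring with a methyl group on C3 and a cyclopropyl group on C7. C13 stands next to C3, and C4 stands next to C7. These two neighbouring ring carbons are the ones that lose a hydrogen: H13 leaves C13 and H4 leaves C4. C1 and C6 of the other molecule carry only hydrogens.

The step drawn here, read from left to right, is a transfer of two hydrogens from a dihydroarene to an alkene, drawn as one step.

Which bonds have to change? The C4-H4 and C13-H13 bonds break, while H4 forms a new bond to C1 and H13 a new bond to C6. C1-C6 drops to a single bond, and C4-C13 gains double-bond character. The ring ends as `Cc1ccc(C2CC2)cc1`, and the alkene ends as `CC`.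

Where do the structures come from? The saddle point and the minima on both sides were optimised at B3LYP-D3(BJ)/def2-SVP, and each further level here is a single point on those structures. How high is the barrier, what is the reaction energy, and how far do these numbers differ from level to level?

What follows is electronic energy at B3LYP-D3(BJ)/def2-SVP in the gas phase, with each barrier counted from the separated molecules, wherever nothing else is named. For the geometry's own level, the calculation finds a barrier that comes to 23.0 kcal/mol above the separated molecules, in electronic energy at B3LYP-D3(BJ)/def2-SVP in the gas phase. The whole step comes out with a reaction energy that comes to -41.2 kcal/mol between the separate, relaxed molecules of the two sides, in electronic energy at B3LYP-D3(BJ)/def2-SVP in the gas phase.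

What does B3LYP/6-31G(d) give for these structures? On those geometries it yields a barrier that comes to 30.8 kcal/mol above the separated molecules, in electronic energy at B3LYP/6-31G(d)//B3LYP-D3(BJ)/def2-SVP in the gas phase. For the whole step there is a reaction energy that comes to -43.0 kcal/mol between the separate, relaxed molecules of the two sides, in electronic energy at B3LYP/6-31G(d)//B3LYP-D3(BJ)/def2-SVP in the gas phase. Going from B3LYP-D3(BJ)/def2-SVP to B3LYP/6-31G(d)//B3LYP-D3(BJ)/def2-SVP, in electronic energy in the gas phase, raises the barrier, counted from the separated molecules, by 7.8 kcal/mol.

The next two levels differ in basis set. On those geometries, ωB97X-D/def2-SVP yields a barrier that comes to 27.2 kcal/mol above the separated molecules, in electronic energy at ωB97X-D/def2-SVP//B3LYP-D3(BJ)/def2-SVP in the gas phase. The step as a whole has a reaction energy that comes to -40.2 kcal/mol between the separate, relaxed molecules of the two sides, in electronic energy at ωB97X-D/def2-SVP//B3LYP-D3(BJ)/def2-SVP in the gas phase. Going from B3LYP-D3(BJ)/def2-SVP to ωB97X-D/def2-SVP//B3LYP-D3(BJ)/def2-SVP, in electronic energy in the gas phase, raises the barrier, counted from the separated molecules, by 4.2 kcal/mol.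

Now ωB97X-D/6-311+G(d,p). Its saddle point stands at a barrier that comes to 30.3 kcal/mol above the separated molecules, in electronic energy at ωB97X-D/6-311+G(d,p)//B3LYP-D3(BJ)/def2-SVP in the gas phase. The two sides of the step are then separated by a reaction energy that comes to -38.5 kcal/mol between the separate, relaxed molecules of the two sides, in electronic energy at ωB97X-D/6-311+G(d,p)//B3LYP-D3(BJ)/def2-SVP in the gas phase. Going from B3LYP-D3(BJ)/def2-SVP to ωB97X-D/6-311+G(d,p)//B3LYP-D3(BJ)/def2-SVP, in electronic energy in the gas phase, raises the barrier, counted from the separated molecules, by 7.3 kcal/mol.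

What of M06-2X/def2-TZVP? On those geometries it yields a barrier that comes to 32.4 kcal/mol above the separated molecules, in electronic energy at M06-2X/def2-TZVP//B3LYP-D3(BJ)/def2-SVP in the gas phase. Across the step it has a reaction energy that comes to -39.1 kcal/mol between the separate, relaxed molecules of the two sides, in electronic energy at M06-2X/def2-TZVP//B3LYP-D3(BJ)/def2-SVP in the gas phase. Going from B3LYP-D3(BJ)/def2-SVP to M06-2X/def2-TZVP//B3LYP-D3(BJ)/def2-SVP, in electronic energy in the gas phase, raises the barrier, counted from the separated molecules, by 9.4 kcal/mol.

One level remains, ωB97M-V/def2-TZVP. On the same geometries it yields a barrier that comes to 33.9 kcal/mol above the separated molecules, in electronic energy at ωB97M-V/def2-TZVP//B3LYP-D3(BJ)/def2-SVP in the gas phase. For the step as a whole, the calculation has a reaction energy that comes to -38.0 kcal/mol between the separate, relaxed molecules of the two sides, in electronic energy at ωB97M-V/def2-TZVP//B3LYP-D3(BJ)/def2-SVP in the gas phase. Going from B3LYP-D3(BJ)/def2-SVP to ωB97M-V/def2-TZVP//B3LYP-D3(BJ)/def2-SVP, in electronic energy in the gas phase, raises the barrier, counted from the separated molecules, by 10.9 kcal/mol.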